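The forecaster saw the drawn structures, the bonds that change, the level and the medium, and it saw no number of the calculation. As drawn, the step is `N#C[C:8]1=[C:2](Oc2ccccc2)[C@H:5]2O[C@@H:9]1[CH:3]=[CH:4]2>>N#C[C:8]#[C:2]Oc1ccccc1.o1[cH:5][cH:4][cH:3][cH:9]1`. The step drawn here, read from left to right, is a retro-Diels-Alder loss of an alkyne from a 7-oxanorbornadiene to a furan.

What can be read off the drawing? An oxygen bridges C5 and C9. C3 and C4 are joined by a double bond, and so are C8 and C2. C8 carries the cyano group and C2 carries the phenoxy group. Two bonds break: C5-C2 and C9-C8. C5 and C9 keep the bridging oxygen, which becomes the ring oxygen of the furan. The furan on the right is a five-membered ring of one oxygen and four carbons. The other product is an alkyne, with C8 and C2 joined by a triple bond, and it keeps both groups.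

What did the forecaster make of this? The forecaster assumed that both bonds would break in one event with no intermediate. It reasoned that the groups on C8 and C2 would make the cleavage uneven. The forecaster reasoned that the cyano group should make C2 the carbon that the furan end attacks in the forward cycloaddition. It reasoned that this bond would form first in that direction, and that it would break last in the fragmentation. It expected C9-C8 to stretch noticeably beyond C5-C2 at the transition state. The forecaster guessed one definite length for each of the two bonds.

And the height of the barrier? The forecaster reasoned that the cyano group should ease the climb by polarising the alkene. It expected the furan ring to emerge only partly at the transition state, and that would keep the climb from vanishing. The forecaster inferred one definite height from these two pulls. It reasoned that the bonds would have to stretch a good way before the furan ring could pay anything back, and that the transition state should therefore be central.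

Now the energies. Barriers are counted from the minimum at the reactant end of the path; unless something else is named they are given in electronic energy, in the gas phase, at ωB97M-V/def2-TZVP//B3LYP-D3(BJ)/def2-SVP. Between the two ends of the path lies a reaction energy in electronic energy between the minima at the two ends of the path at ωB97M-V/def2-TZVP//B3LYP-D3(BJ)/def2-SVP in the gas phase that comes to 20.9 kcal/mol. For the climb itself, the calculation arrives at a barrier of 45.5 kcal/mol in electronic energy above the minimum at the reactant end of the path at ωB97M-V/def2-TZVP//B3LYP-D3(BJ)/def2-SVP in the gas phase. The blind forecast of 27.0 kcal/mol for the barrier in electronic energy above the minimum at the reactant end of the path at ωB97M-V/def2-TZVP//B3LYP-D3(BJ)/def2-SVP in the gas phase lies 18.5 kcal/mol under the calculated value.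

What happens to the two breaking bonds in space? The optimised reactant has a C5-C2 distance of 1.54 Å at the reactant end of the path and a C9-C8 distance of 1.56 Å. The computed saddle structure then shows a C5-C2 distance of 1.90 Å at the transition state. The forecast of 2.15 Å for C5-C2 is 0.25 Å longer than the calculated value. The second breaking bond comes with a C9-C8 distance of 2.56 Å. The forecast of 2.35 Å for C9-C8 is 0.21 Å shorter than the calculated value.

How many stages does the path pass through? The path has a single stage.

What does the transition state look like in its bonding? The charges are IAO charges and the bond orders are of Wiberg's kind, in the IAO basis, at B3LYP-D3(BJ)/def2-SVP. The breaking bonds stand at C5-C2 with a bond order of 0.49 at the transition state and C9-C8 with a bond order of 0.21. Around the furan ring the structure has C5-C4 with a bond order of 1.25, C4-C3 with a bond order of 1.50 and C3-C9 with a bond order of 1.38. The alkyne unit has C8-C2 with a bond order of 2.10.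

Does charge move on the two alkyne carbons? The pair for one of them is a charge of -0.16 e on C8 at the reactant end of the path and a charge of -0.22 e on C8 at the transition state. For its neighbour the pair is a charge of 0.24 e on C2 at the reactant end of the path and a charge of 0.18 e on C2 at the transition state.

Where on the path does the saddle point stand? In terms of bond order, C5-C2 stands at 48% of its change in bond order, and C9-C8 stands at 77% of its change in bond order. On average the two breaking bonds stand at 63% of their change in bond order. The step has a synchronicity of 0.77 at the transition state. The blind forecast that the transition state would be central does not hold: the saddle point is late.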